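At the reactant end of the path two ions stand side by side, and every bond is still as drawn. The anion is `O[O-:4]`, in which O4 carries the formal negative charge and is joined to a second oxygen that bears a hydrogen. The cation is `C[S+:2](C)[CH2:5]c1ccccc1`, whose sulfur S2 carries the formal positive charge and holds three carbon groups: two methyl groups and the methylene carbon C5, which in turn is attached to a phenyl ring. The products are `O[O:4][CH2:5]c1ccccc1` and `C[S:2]C`. Reading one side against the other gives the whole list of changes. O4-C5 forms, and C5-S2 breaks. The oxygen-oxygen bond, the two methyl groups on sulfur and the ring appear unchanged on both sides of the equation, and both products are drawn without formal charge.

Three questions are open for this case. Where along the path does the transition state lie? Does the exchange at C5 take place in a single event, or is there a pause between two events? How high is the barrier, and how does that figure depend on the method used for the energy?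

Two conventions are needed for what comes next. On the electronic descriptors, by bond order is meant the Wiberg bond order in the IAO basis, by charge the IAO charge. On the energies, what follows is electronic energy at B3LYP-D3(BJ)/ma-def2-SVP (with p functions on hydrogen) in a conductor-like polarizable continuum model of acetonitrile wherever nothing else is named, with each barrier counted from the complex of the two partners; the geometries were optimised in that medium too.

The place to look is C5, with O4 on one side of it and S2 on the other, and the quantities of interest are the two distances and the two bond orders at the top of the profile. In the calculation, the transition state comes at 34% of the stretch of the path in which the bonds change, and judged by how far the bond changes have come, the transition state is early. The geometry there is documented in detail: 34% into the stretch of the path in which the bonds change, the electronic energy at B3LYP-D3(BJ)/ma-def2-SVP (with p functions on hydrogen) in a conductor-like polarizable continuum model of acetonitrile stands at 10.6 kcal/mol above the complex of the two partners; O4-C5 is 2.27 Å long (bond order 0.23), C5-S2 is 2.19 Å long (0.57).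

The computed profile shows a barrier of 10.6 kcal/mol in electronic energy above the complex of the two partners at B3LYP-D3(BJ)/ma-def2-SVP (with p functions on hydrogen) in a conductor-like polarizable continuum model of acetonitrile. A single-point evaluation on the same geometries yields a barrier of 15.9 kcal/mol in electronic energy above the complex of the two partners at ωB97M-V/def2-TZVP//B3LYP-D3(BJ)/ma-def2-SVP (with p functions on hydrogen) in a conductor-like polarizable continuum model of acetonitrile. Both figures are results of a model, and this review quotes them side by side and ranks neither.

On the question of one event or two, along the path the bonds change in one stage. Each bond also has a computed midpoint of its own. For the bond to oxygen, O4-C5 is half changed at 57% of the stretch of the path in which the bonds change; for the bond to sulfur, C5-S2 is half changed at 42% of that stretch.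

What remains is the product end, where the matter of interest is the residual contact between C5 and the departing dimethyl sulfide, and the state of the new bond to the hydroperoxide oxygen. Close to the end of the stretch the computed structure is as follows: 96% into the stretch of the path in which the bonds change, the electronic energy at B3LYP-D3(BJ)/ma-def2-SVP (with p functions on hydrogen) in a conductor-like polarizable continuum model of acetonitrile stands at 18.6 kcal/mol below the complex of the two partners; O4-C5 is 1.55 Å long (bond order 0.84), C5-S2 is 2.82 Å long (0.04).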